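The groups on the reacting atoms can be read straight from the drawing: `C[Se@:6](=[O:1])[CH2:8][CH2:5]c1ccccc1F>>C[Se:6][OH:1].Fc1ccccc1[CH:5]=[CH2:8]`. The step drawn here, read from left to right, is a selenoxide syn elimination.

Selenium, Se6, carries a methyl group, the oxygen O1 and the methylene carbon C8, and the drawing specifies its configuration. The selenium-oxygen bond is drawn as a double bond, with no formal charge on either atom. C8 is joined to another methylene carbon, C5, which bears two hydrogens, one of them named H5, and a benzene ring. That ring carries a fluorine on the carbon neighbouring the one attached to C5. The reactant therefore holds the chain O1, Se6, C8, C5, H5, with oxygen at one end and hydrogen at the other.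

The changes all lie along that chain. H5-C5 breaks and H5-O1 forms. C8-Se6 breaks. C5-C8 rises to a double bond, and Se6-O1 drops to a single bond. At the saddle point the reacting atoms form a ring of five atoms. No bond to the methyl group or to the fluorine changes, and the benzene ring keeps all its atoms.

The alkene `[CH2:8]=[CH:5]c1ccccc1F` is new, with C5 bearing the benzene ring and one hydrogen, and C8 as a methylene end. The selenium product `C[Se:6][OH:1]` is new as well, with Se6 bearing the methyl group and O1, and O1 bearing the former H5. Both products are neutral as drawn.

Both barriers are electronic energies in the gas phase, counted from the reactant at its lowest located minimum, on geometries from B3LYP-D3(BJ)/def2-SVP. 18.1 kcal/mol at B3LYP-D3(BJ)/def2-SVP, 21.3 kcal/mol at B3LYP-D3(BJ)/def2-TZVP: this step's barrier moves by +3.2 kcal/mol between the two. In its class, 57 steps computed alike, the same change comes to +2.6 kcal/mol in the median and to between +1.7 kcal/mol and +3.2 kcal/mol in eight of ten: this step lies at the upper edge of that span. A next step of this class computed alike: its barrier at B3LYP-D3(BJ)/def2-SVP plus the class's median, give or take 0.9 kcal/mol, is what to expect at B3LYP-D3(BJ)/def2-TZVP: it held in eight of ten or more of these steps. On this step itself 18.1 kcal/mol with the median added gives 20.7 kcal/mol, 0.6 kcal/mol from the 21.3 kcal/mol at B3LYP-D3(BJ)/def2-TZVP: within that allowance; without the median added the miss is 3.2 kcal/mol; this step is itself among the 57 steps counted.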